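The question is which bonds change in the step `FC(F)(F)[C:1]1=[CH:6][C@@H:5](F)[O:3]1>>FC(F)(F)[C:1](/[CH:6]=[CH:5]/F)=[O:3]`, and what barrier the calculation gives for it. The reactant carries a trifluoromethyl group on C1, while C5 bears a fluorine and a hydrogen and is a stereocentre as drawn; C6, between them, bears one hydrogen. The step drawn here, read from left to right, is a four-electron ring opening of a 2H-oxete. The four ring atoms of the reactant are O3, C1, C6 and C5, with C1 and C6 joined by the drawn double bond. O3-C5 breaks. O3-C1 rises to a double bond, C6-C5 rises to a double bond, and C1-C6 drops to a single bond. The product is a ketone whose carbonyl carbon C1 holds the trifluoromethyl group and the chain through C6 to C5. Its C6-C5 double bond is drawn trans, with the fluorine on C5 opposite C1. The barriers told here are electronic energies, all at B3LYP-D3(BJ)/def2-SVP; barriers are heights above the reactant at its lowest located minimum; a solvent model enters by single points alone, on the geometries optimised in the gas phase. This step's barrier stands at 16.9 kcal/mol in a conductor-like polarizable continuum model of acetonitrile and at 17.3 kcal/mol in the SMD (solvation model based on density) continuum model of acetonitrile, and the shift is +0.4 kcal/mol. With 318 steps of this class counted, the same change of model shifts the barrier by +0.3 kcal/mol in the median, and by +0.1 kcal/mol to +0.5 kcal/mol in eight of ten; this step is one of the counted; it lies within that span. As for a further step of this class, the barrier in the SMD model of acetonitrile is estimated as the one in the conductor-like model of acetonitrile plus 0.3 kcal/mol; that estimate has a margin of 0.2 kcal/mol (so far does the span reach from its median); what the margin covers is the shift's spread among the counted steps, not a model's error; more than half of the median shift is margin here (0.2 kcal/mol of 0.3 kcal/mol): the direction carries to a further step, the size much less so. Carried out on this step, the rule gives 16.9 kcal/mol plus 0.3 kcal/mol, that is 17.2 kcal/mol, while the SMD model of acetonitrile gives 17.3 kcal/mol; the gap, 0.1 kcal/mol, lies inside the margin; had nothing been added, 0.4 kcal/mol would lie between the two.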